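Which bonds change in the step `Br[C:3]#[N+:9][O-:6].N#CC/[N:8]=[CH:5]/c1ccccc1>>N#CC[N:8]1[C:3](Br)=[N:9][O:6][C@H:5]1c1ccccc1`, between which atoms, and how is its barrier to be read?

On the left, `[O-:6][N+:9]#[C:3]Br` carries a bromine atom on C3. C3 is joined by a triple bond to N9, and N9 is joined to O6; N9 bears a formal positive charge and O6 a formal negative charge. Its partner `N#CC/[N:8]=[CH:5]/c1ccccc1` has a double bond between N8 and C5. C5 carries a hydrogen atom and a phenyl ring, and N8 carries a methylene group that ends in a cyano group.

The step drawn here, read from left to right, is a 1,3-dipolar cycloaddition of a nitrile oxide to an imine.

The reacting atoms of the nitrile oxide are the chain C3, N9 and O6, and those of the imine are N8 and C5. Two bonds form. C3-N8 joins the carbon end of the chain to the imine nitrogen, and O6-C5 joins the oxygen end of the chain to the imine carbon. As drawn, C3-N9 drops to a double bond and N8-C5 drops to a single bond. The carbon-bromine bond, the cyano group and the phenyl ring stand outside the list of changes. At the saddle point, C3, N9, O6, C5 and N8 form a ring of five atoms.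

The product `N#CC[N:8]1[C:3](Br)=[N:9][O:6][C@H:5]1c1ccccc1` has a ring of five atoms as drawn, closed by the new bonds C3-N8 and O6-C5. Three of its atoms, C3, N9 and O6, come from the nitrile oxide, and two, N8 and C5, come from the imine. In this ring C3 bears the bromine atom and a double bond to N9, and N8 bears the methylene group with its cyano group. C5 bears the phenyl ring and the hydrogen atom and is drawn as a stereocentre of one configuration. N9 and O6 carry formal charges of zero.

Counted from the separated molecules; in this class two molecules meet at the saddle point; all at B3LYP-D3(BJ)/def2-SVP, geometries and harmonic frequencies too, as ideal gases at 298.15 K and 1 atm each. From electronic to Gibbs free energy a barrier adds three changes: zero-point energy, thermal enthalpy, and entropy times minus the temperature. This reaction's barrier: 5.3 kcal/mol in electronic energy, 17.9 kcal/mol in free energy; the correction is +12.6 kcal/mol. By itself the entropy term is +12.7 kcal/mol: two molecules that moved freely are one unit at the saddle point, and that motion is now vibration. Over 57 counted reactions of the class: a median of +13.4 kcal/mol, +11.7 kcal/mol to +14.5 kcal/mol for four in five; here it lies inside that range. What to try on a further reaction of the class: add 13.4 kcal/mol, allow a margin of 1.7 kcal/mol; at least four cases in five stayed inside that. This reaction's own sum, 18.7 kcal/mol, misses the computed 17.9 kcal/mol by 0.8 kcal/mol: inside the margin.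

How often such an estimate holds was counted on some computed cases of the class; for further cases it may hold less often.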